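The reactant `COC(=O)[C@:3]12[C@@H](CC#N)C[C@H:8]([CH:4]=[CH:6]1)[O:7][C:9]2=O` is a bicycle with C3 and C8 as its bridgeheads. C3 bears the methyl ester group, and the ring carbon next to it on the saturated bridge bears the cyanomethyl group. C8 bears one hydrogen, and a methylene carbon of the saturated bridge stands next to it. Three bridges join C3 and C8: the saturated one; an alkene bridge, in which C6 is bonded to C3 and C4 to C8; and a lactone bridge, in which the carbonyl carbon C9 is bonded to C3 and the ring oxygen O7 to C8. The product side holds `COC(=O)[C:3]1=[CH:6][CH:4]=[CH:8]C[C@@H]1CC#N` and `O=[C:9]=[O:7]`. As drawn, from left to right, this step is a retro-Diels-Alder loss of carbon dioxide from the bicyclic adduct of a 2-pyrone and an alkene. Two single bonds are gone on the product side: C3-C9 breaks and C8-O7 breaks. No connection between previously unbonded atoms forms. The lactone bridge leaves as the carbon dioxide molecule, in which O7-C9 rises to a double bond. In the ring left behind, C3-C6 rises to a double bond, C4-C8 rises to a double bond, and C6-C4 drops to a single bond. That ring has six members, all carbon, and holds two conjugated double bonds. C3 and C8, both stereocentres on the left of the arrow, are alkene carbons on the right, and the ester carbonyl is conjugated with the diene. Both reaction energies are taken between the separate, relaxed molecules of the two sides, the reactant side's energy being taken off the product side's; in this class one molecule becomes two; everything here is at B3LYP-D3(BJ)/def2-SVP in the gas phase, the geometries and harmonic frequencies too. This step's reaction energy is -11.3 kcal/mol in electronic energy and -14.3 kcal/mol with zero-point energy: a correction of -3.0 kcal/mol. Zero-point energy is what vibrations hold even at absolute zero; one molecule ends as two, so some vibrations have turned into free motion, and the product side holds less zero-point energy. Over all 8,144 computed steps in which one molecule becomes two, whatever their class, none larger than 24 non-hydrogen atoms, the middle one of the corrections is -3.8 kcal/mol; four in five stay between -5.0 kcal/mol and -2.4 kcal/mol; without a class to go by, the estimate is the electronic reaction energy less 3.8 kcal/mol, give or take 1.4 kcal/mol. The 384 steps counted for this class have their median correction at -3.6 kcal/mol, and four in five of the corrections lie between -3.8 kcal/mol and -3.1 kcal/mol; this step lies over that range. To estimate the reaction energy with zero-point energy of a further step of this class, take 3.6 kcal/mol off its electronic reaction energy and allow 0.5 kcal/mol (how far that range reaches from its median); a margin here is on the correction alone, not on the reaction energy's own accuracy. On this step, by the count of molecules alone, -11.3 kcal/mol less 3.8 kcal/mol gives -15.1 kcal/mol, 0.8 kcal/mol from the computed -14.3 kcal/mol: inside the count's margin of 1.4 kcal/mol. The class's rule, worked likewise: -11.3 kcal/mol less 3.6 kcal/mol gives -14.9 kcal/mol, 0.6 kcal/mol from the computed -14.3 kcal/mol, outside the class's margin of 0.5 kcal/mol; the nearer estimate is the class's.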